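`CC[S@+:7]([CH2:2][CH3:9])[CH-:8]c1ccccc1`

A phenyl ring sits on the negatively charged carbon C8 of the reactant, next to the positively charged sulfur S7. Of the two ethyl groups on S7, one is labelled: its methylene carbon C2 is bonded to S7, and its methyl carbon C9 bears H9. The step as drawn is `CC[S@+:7]([CH2:2][CH3:9])[CH-:8]c1ccccc1>>[CH2:9]=[CH2:2].CC[S:7][CH2:8]c1ccccc1`. As drawn, from left to right, this step is an alpha',beta elimination of a free sulfonium ylide over five centres, the ylide carbon taking the beta hydrogen, giving an alkene and a sulfide. The left side is one molecule, with formal charges of opposite sign on the neighbouring atoms S7 and C8. The right side is two neutral molecules. One is ethene, built from C2 and C9 with the hydrogens they keep. The other is ethyl benzyl sulfide, which holds S7, C8, the phenyl ring and the unlabelled ethyl group. One bond is new on the product side: H9-C8, which gives C8 a second hydrogen and makes it a neutral methylene carbon. Two bonds are gone: H9-C9 and C2-S7. Loss of H9-C9 takes a hydrogen from the methyl carbon, and loss of C2-S7 parts the two-carbon unit from sulfur, leaving S7 as a neutral sulfide sulfur. C9-C2 rises to a double bond. Beyond each other, C2 and C9 carry hydrogen alone, and the alkene bears no substituent. A reaction energy here is the product side's energy less the reactant side's, taken between the separate, relaxed molecules of the two sides; throughout this class one molecule becomes two; energies, geometries and harmonic frequencies alike come from B3LYP-D3(BJ)/def2-SVP, gas phase; free energies are for ideal gases at 298.15 K, each species at 1 atm. The electronic reaction energy of this step, -20.7 kcal/mol, becomes -32.4 kcal/mol in free energy: the correction amounts to -11.7 kcal/mol. By itself the entropy term is -10.7 kcal/mol: each of the two products has translation and rotation of its own, where the one reactant had a single share; beside the entropy term stands -1.0 kcal/mol of zero-point energy and thermal enthalpy. Across all classes, over 8,144 computed steps in which one molecule becomes two (none larger than 24 non-hydrogen atoms), the corrections centre on a median of -15.1 kcal/mol, with four in five between -17.1 kcal/mol and -13.3 kcal/mol; for a similar step of a class not counted here: take 15.1 kcal/mol off its electronic reaction energy; margin 2.0 kcal/mol. That margin comes from the steps counted, most of which lose a small molecule, and does not hold for every class: many steps that split a molecule take off about 18 kcal/mol. Set apart as this class, 50 counted steps show a median correction of -12.9 kcal/mol, with -13.6 kcal/mol to -11.8 kcal/mol for four in five; this step's own correction lies over that range. For a further step of the class: take 12.9 kcal/mol off its electronic reaction energy to obtain the one in free energy; margin 1.1 kcal/mol, that range's farthest reach from its median; neither margin says how accurate a reaction energy is at this level: each measures the spread of the correction. On this step the coarser rule gives -35.8 kcal/mol against -32.4 kcal/mol computed: 3.4 kcal/mol apart, outside the coarser rule's margin of 2.0 kcal/mol. With the class known, -20.7 kcal/mol less 12.9 kcal/mol comes to -33.6 kcal/mol, which leaves 1.2 kcal/mol to the computed -32.4 kcal/mol, outside the class's margin of 1.1 kcal/mol; of the two the class's rule lands nearer.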